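A phenyl group sits directly on a reacting atom in `c1ccc([C@@H:6]2[CH:7]=[C:8](c3ccco3)[CH2:2][N:3]=[N:5]2)cc1`: C6, which also holds one hydrogen and is drawn as a defined stereocentre. A furan ring, joined through the carbon next to its oxygen, sits on C8, the neighbour of the reacting methylene carbon C2. The reaction as drawn is `c1ccc([C@@H:6]2[CH:7]=[C:8](c3ccco3)[CH2:2][N:3]=[N:5]2)cc1>>c1ccc(/[CH:6]=[CH:7]/[C:8](c2ccco2)=[CH2:2])cc1.[N:3]#[N:5]`. The step drawn here, read from left to right, is a retro-Diels-Alder loss of dinitrogen from a 3,6-dihydropyridazine to a diene. The reactant is one molecule built on a six-membered ring of four carbons and two nitrogens, running C6, C7, C8, C2, N3, N5 and back to C6. Within that ring, N3 and N5 share a double bond, as do C7 and C8. The product side holds two molecules. One is the open-chain diene `[CH2:2]=[C:8](/[CH:7]=[CH:6]/c1ccccc1)c1ccco1`, and the other is dinitrogen `[N:3]#[N:5]`, made up of the atoms N3 and N5. Two bonds break, C2-N3 and C6-N5, and these are the two links between the nitrogens and the carbon skeleton. Every bond of the product side joins atoms that were already neighbours in the reactant, and the remaining changes are changes of order. C2-C8 rises to a double bond, and C7-C6 rises to a double bond. C8-C7 drops to a single bond, and N5-N3 rises to a triple bond. C2 ends as a methylene end of the diene. The stereocentre at C6 is lost, and the C7-C6 double bond is drawn trans, with the phenyl group and C8 on opposite sides. Both reaction energies are differences between the separate, relaxed molecules of the two sides, product side less reactant side; in this class one molecule becomes two; energies, geometries and harmonic frequencies alike come from B3LYP-D3(BJ)/def2-SVP, gas phase; free energies are for ideal gases at 298.15 K, each species at 1 atm. A correction of -14.0 kcal/mol leads from this step's reaction energy of -33.4 kcal/mol in electronic energy to -47.4 kcal/mol in free energy. The entropy term alone comes to -12.1 kcal/mol: two molecules move and turn freely where one did, and what was vibration is now free motion; the rest of the correction, -1.9 kcal/mol, is zero-point energy and thermal enthalpy. Class aside, over 8,144 computed steps in which one molecule becomes two, none larger than 24 non-hydrogen atoms, the median of the corrections is -15.1 kcal/mol and four in five fall between -17.1 kcal/mol and -13.3 kcal/mol; a step of an unknown class can go by this: take 15.1 kcal/mol off its electronic reaction energy, give or take 2.0 kcal/mol. That margin comes from the steps counted, most of which lose a small molecule, and does not hold for every class: many steps that split a molecule take off about 18 kcal/mol. In this one class 345 steps are counted: median correction -14.8 kcal/mol, four fifths of them between -15.4 kcal/mol and -14.1 kcal/mol; this step's own correction lies over that range. Knowing the class sharpens the estimate: take 14.8 kcal/mol off the electronic reaction energy of a further step to reach the one in free energy, margin 0.7 kcal/mol (how far that range reaches from its median); the margins told here describe the correction's spread, not the reaction energy's accuracy. For this step the count of molecules alone leads to -48.5 kcal/mol, the calculation to -47.4 kcal/mol: a gap of 1.1 kcal/mol, inside the count's margin of 2.0 kcal/mol. With the class known, -33.4 kcal/mol less 14.8 kcal/mol comes to -48.2 kcal/mol, which leaves 0.8 kcal/mol to the computed -47.4 kcal/mol, outside the class's margin of 0.7 kcal/mol; on this step the class's rule is the closer of the two.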